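`C[C@H:7]1[CH:6]=[C:2](c2ccncc2)[CH2:3][C:5]1=[O:1]`

A methyl group sits on C7, and a pyridine ring sits on C2. The reactant is a ketone with a five-membered ring. Its carbonyl carbon C5 carries O1 and is bonded to C7 and to C3. C7 is also bonded to C6, C3 is also bonded to C2, and C6 and C2 share the ring double bond. C3 is a methylene carbon, and C7 is a stereocentre as drawn.

The step as drawn is `C[C@H:7]1[CH:6]=[C:2](c2ccncc2)[CH2:3][C:5]1=[O:1]>>C/[CH:7]=[CH:6]\[C:2](c1ccncc1)=[CH2:3].[C-:5]#[O+:1]`. The step drawn here, read from left to right, is a cheletropic loss of carbon monoxide from a cyclic ketone to a diene.

On the right side a chain of four carbons runs from C7 through C6 and C2 to C3, with the methyl group still on C7, the pyridine ring still on C2 and a methylene end at C3. The bonds C7-C5 and C3-C5 break. C7-C6 and C2-C3 rise to double bonds, C5-O1 rises to a triple bond, and C6-C2 drops to a single bond. C5 leaves with O1 as carbon monoxide.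

What would one expect from these structures alone? The forecaster reasoned that the ring electrons would reorganise in a single concerted process. It expected one transition state, with the two breaking bonds lengthening in the same stage.

How hard should that be? The forecaster argued that two carbon-carbon sigma bonds would be breaking at once. It reasoned that compensation from the new pi system would arrive only as the carbonyl fragment departed. The forecaster thought that the methyl group and the pyridine ring would help somewhat by stabilising the developing diene character.

Should the two bonds to C5 move as one? The forecaster reasoned that the methyl group on C7 would make C7-C5 the weaker bond. It also thought that radical and positive character would be better tolerated at C7 than at C3. It expected C7-C5 to stretch first and C3-C5 to follow.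

And where on the path should the transition state stand? The forecaster expected the pi bonds gained to roughly compensate the sigma bonds lost. It concluded that the transition state should be central.

Now the calculation can be followed along the path. What follows is electronic energy at B3LYP-D3(BJ)/def2-SVP in the gas phase wherever nothing else is named, with each barrier counted from the minimum at the reactant end of the path. Bond orders are Wiberg bond orders in the IAO basis.

The bonds to watch on the climb are C7-C5 and C3-C5. At 25% of the stretch of the path in which the bonds change the electronic energy at B3LYP-D3(BJ)/def2-SVP in the gas phase is 39.9 kcal/mol above the minimum at the reactant end of the path, with C7-C5 at 1.82 Å (bond order 0.76), C3-C5 at 1.85 Å (0.76).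

Where does the transition state lie? The transition state comes at 55% of the stretch of the path in which the bonds change.

How high is that saddle point? The calculation finds a barrier in electronic energy above the minimum at the reactant end of the path at B3LYP-D3(BJ)/def2-SVP in the gas phase that comes to 57.8 kcal/mol. Beside it stands a barrier in electronic energy above the minimum at the reactant end of the path at ωB97M-V/def2-TZVP//B3LYP-D3(BJ)/def2-SVP in the gas phase that comes to 60.3 kcal/mol. On the height of the climb, the blind forecast of 47.0 kcal/mol for the barrier in electronic energy above the minimum at the reactant end of the path at B3LYP-D3(BJ)/def2-SVP in the gas phase was 10.8 kcal/mol too low.

How many stages does the path have? The blind forecast that the path would run in one stage holds: the path runs in one stage.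

And the place of the saddle point, judged by the bonds? The forecast that the transition state would be central does not hold: judged by how far the bond changes have come, the transition state is late.

Which of the two bonds to C5 moves ahead of the other? C7-C5 is half changed at 48% of the stretch of the path in which the bonds change, and C3-C5 is half changed at 47% of that stretch. C3-C5 and C7-C5 are about equally far along at the transition state. As for the sequence, the blind forecast that C7-C5 would change before C3-C5 along the path does not hold: along the path C3-C5 and C7-C5 change together.

The same two bonds are the ones to watch beyond the saddle point. At 99% of the stretch of the path in which the bonds change the electronic energy at B3LYP-D3(BJ)/def2-SVP in the gas phase is 42.3 kcal/mol above the minimum at the reactant end of the path, with C7-C5 at 2.64 Å (bond order 0.05), C3-C5 at 2.64 Å (0.06).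

The point at 99% of that stretch is not the path's end: its energy stands 11.0 kcal/mol above the minimum at the product end of the path. The step as drawn carries a 31.3 kcal/mol reaction energy in electronic energy between the minima at the two ends of the path at B3LYP-D3(BJ)/def2-SVP in the gas phase. At this level the step lies uphill of the rough balance that the forecaster expected between the pi bonds gained and the sigma bonds lost. This step's reaction energy is better taken from ωB97M-V/def2-TZVP, which on the same geometries gives +26.5 kcal/mol.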